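What sits at the reacting atoms in `CC(=O)/[CH:8]=[CH:6]/COC/[CH:9]=[CH:7]/[CH:2]=[CH2:4]>>CC(=O)[C@@H:8]1[CH2:4][CH:2]=[CH:7][C@H:9]2COC[C@H:6]21`: an acetyl group on C8, a methylene of the ether link on C6, the other methylene of that link on C9, and hydrogens alone on the terminal carbon C4. As drawn, from left to right, this step is an intramolecular Diels-Alder reaction. Left side: one open-chain molecule, with an oxygen in the middle of its tether. One arm of the tether carries the double bond C8-C6, with the carbonyl carbon of the acetyl group attached straight to C8. The other arm carries two double bonds, C7-C9 and C4-C2, joined through the single bond C2-C7. Right side: one molecule again, now a six-membered carbocycle fused to a five-membered ring that holds the oxygen. Two bonds form, C4-C8 and C9-C6, and C9-C6 is the bond the two rings share. Nothing is cut in two: what is gone is three double bonds. C8-C6 drops to a single bond, and so do C7-C9 and C4-C2. C2-C7 rises to a double bond, the one carbon-carbon double bond in the product. C8, C9 and C6 are drawn as stereocentres on the product side. A single level serves throughout, B3LYP-D3(BJ)/def2-SVP in the gas phase, for geometries and harmonic frequencies too; both reaction energies are taken between the reactant and the product, each at its lowest located minimum, the reactant side's energy being taken off the product side's; in this class one molecule becomes another. This step's reaction energy is -32.9 kcal/mol in electronic energy and -28.8 kcal/mol with zero-point energy: a correction of +4.1 kcal/mol. Zero-point energy is what vibrations hold even at absolute zero; as many molecules leave as entered, and what changes is how stiff the vibrations are. Whatever the class, over 14,077 computed steps in which one molecule becomes another, the largest with 26 non-hydrogen atoms, the corrections centre on a median of 0.0 kcal/mol, with four in five between -0.9 kcal/mol and +1.8 kcal/mol; where no class is known, nothing is added to the electronic reaction energy; keep a margin of 1.8 kcal/mol. Counting this class alone, 360 steps give a median correction of +4.1 kcal/mol, four in five between +3.6 kcal/mol and +4.6 kcal/mol; this step's own correction lies inside that range. With the class known, add 4.1 kcal/mol to a further step's electronic reaction energy to get the one with zero-point energy, with a margin of 0.5 kcal/mol, that range's farthest reach from its median; the margins told here describe the correction's spread, not the reaction energy's accuracy. This step by the coarser rule: -32.9 kcal/mol unchanged, against -28.8 kcal/mol from the calculation, a gap of 4.1 kcal/mol, outside that rule's margin of 1.8 kcal/mol. The class's rule on this step: -32.9 kcal/mol plus 4.1 kcal/mol gives -28.8 kcal/mol, which is the computed value to the tenth; on this step the class's rule is the closer of the two.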